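A: What sits next to the metal in this cobalt hydride?

B: Here is the step: `[CoH:6]<-1(<-[P:3](C)(C)c2ccccc2)(<-[C-]#[O+])(<-[C-:2]#[O+])<-[CH:4](=[CH2:5]1)Cn1/c(=C\c2ccc(cc2)OC)c(=O)[nH]/c(=C\CCC)c1=O>>[Co:6](<-[P:3](C)(c1ccccc1)C)(<-[C-]#[O+])(<-[C-:2]#[O+])[CH2:5][CH2:4]Cn1c(=O)/c([nH]c(/c1=C/c1ccc(cc1)OC)=O)=C/CCC`. In the starting complex Co6 carries dimethylphenylphosphine and two carbon monoxide ligands. It also holds H6 and, side-on, the alkene C4-C5; C4 bears a methylene tied to a diketopiperazine ring carrying methoxybenzylidene and butylidene groups.

A: What happens?

B: What happens here is a hydride shift from cobalt to the inner carbon of a bound alkene.

A: And the method?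

B: Energies and geometries stem from the neural network potential OrbMol v2; OrbMol v2 approximates ωB97M-V/def2-TZVPD, and a small network trained at this level on like steps corrected geometries and energies alike.

A: How are the partners placed?

B: The alkene starts lined up with the bond from Co6 to H6. On Co6, P3 starts beside H6, and at the end it still stands beside H6.

A: Which contacts change?

B: C4-H6 forms, and Co6-H6 and Co6-C4 pass into an agostic contact. At the end H6 and C4 are held by Co6 in an agostic contact that is not drawn.

A: What did the forecast say?

B: The forecaster had the drawing, the kind of step, the method and a note on the starting form, but no number. The forecaster reasoned that hydride migration to a bound alkene usually went easily, as H6 was small, its bonding had no fixed direction, and it kept contact with Co6 and C4 throughout. It judged that the carbon monoxides drew electron density from the metal and made H6 less hydridic, while the donating phosphine partly offset this. It expected a low barrier, with little reorganisation needed. It reasoned that strain in the product stayed small, with H6 going to the substituted C4 and Co6 staying on the terminal C5. It judged the step mildly exothermic, as an agostic contact from C4-H6 or a ring carbonyl oxygen recovered the open site. It expected a tight saddle point, with Co6-H6 stretched only a little and C4-H6 long but clearly bonding.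

A: And the energies?

B: Counting starts at the first minimum, in gas-phase electronic energy. The computation returns a saddle point 3.9 kcal/mol above the start. The barrier belongs to one initial conformer. Counted from the start, the final form is 6.0 kcal/mol lower. On the barrier the forecaster gave 8.0 kcal/mol, which is 4.1 kcal/mol too high. On the end minus the start the forecaster said -5.0 kcal/mol, which is 1.0 kcal/mol too high.

A: And the geometry?

B: C4-H6 runs from 1.59 Å at the saddle to 1.17 Å at the end. Co6-H6 goes from 1.47 Å through 1.49 Å at the saddle to 1.75 Å. At the transition state Co6-C4 measures 2.12 Å; it is 2.20 Å at the start and 2.22 Å at the end. At the saddle point C4-C5 measures 1.40 Å; it is 1.36 Å at the start and 1.50 Å at the end. At the transition state Co6-C5 is 2.07 Å, at the end 1.96 Å. The angle Co6-H6-C4 measures 87° at the saddle point. The angle C5-Co6-H6 is 88° at the transition state. Co6-C2 runs from 1.75 Å through 1.76 Å in the transition structure to 1.77 Å. For C4-H6 in the transition state the forecast was 1.62 Å, 0.03 Å too long. For Co6-H6 at the saddle point the forecast was 1.55 Å, 0.06 Å too long.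

A: What lies outside this picture?

B: This is a single step of the cycle, from a complex taken as formed. Forms with the ligands rearranged were not computed. No other reactive group of the molecule was tried. The complex was treated as a singlet at all three points. The electronic energies contain no zero-point energy, and a hydrogen moves in this step. Which carbon ends on cobalt was set by the drawing and not found by the calculation.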